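What can be read off the drawing before any number is asked for? The reactant `O=[C:2](O[CH:1]=[CH2:7])[O:6]O` has a carbonyl carbon, C2, that bears three oxygen atoms: the carbonyl oxygen, the ester oxygen that carries the vinyl group, and O6, which carries the hydroxyl end of the hydroperoxy group. C1 is the vinyl carbon on the ester oxygen, and C7 is the methylene end of the double bond.

Which bonds must change in each channel? Channel 1 is `O=[C:2](O[CH:1]=[CH2:7])[O:6]O>>O=[C:2]1O[CH:1]1[CH2:7][O:6]O`. There C1-C2 forms, C7-O6 forms and C2-O6 breaks, while C1-C7 drops to a single bond. The product is a three-membered ring of C1, C2 and the ester oxygen, with a hydroperoxymethyl group on C1. Channel 2 is `C=[CH:1][O:3][C:2](=O)[O:6]O>>O=[C:2]=[O:3].C=[CH:1][O:6]O`. There C1-O6 forms, C1-O3 breaks and C2-O6 breaks, and the product side holds two molecules, carbon dioxide and the vinyl hydroperoxide `C=[CH:1][O:6]O`. In both channels the reacting atoms form a ring of four atoms at the transition state, and both give up the bond C2-O6.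

What would one say without a calculation? The forecaster reasoned that channel 2 is a plain shift of an oxygen atom, and it reasoned that the departing carbon dioxide would give back energy. The forecaster argued that channel 1 would have to build a small cyclic ester while changing bonds at both ends of the double bond. It thought that such a product would itself lie high and would offer no relief. The forecaster expected that channel 2 would have the lower barrier by a clear gap.

What has to be known about the saddle points? The distances come before anything else. For channel 1 the calculation gives C1-C2 at 1.72 Å and C7-O6 at 1.84 Å and C2-O6 at 1.73 Å at the transition state of channel 1. For channel 2 it gives C1-O6 at 1.83 Å and C1-O3 at 1.90 Å and C2-O6 at 1.57 Å at the transition state of channel 2.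

How far has each bond changed? That question needs a definition: the bond orders are of Wiberg's kind, in the IAO basis, at B3LYP-D3(BJ)/def2-SVP on the data set's geometries. On channel 1, at the transition state of channel 1, C1-C2 and C7-O6 are about equally far along, and C1-C2 and C2-O6 are about equally far along at the transition state of channel 1. The calculation also finds that the three forming and breaking bonds have made 51% of their change in bond order on average at the transition state of channel 1. On channel 2, at the transition state of channel 2, C1-O3 is further along than C1-O6, and there the three forming and breaking bonds have made 45% of their change in bond order on average at the transition state of channel 2. On how evenly the bonds change, the calculation finds that the synchronicity at the transition state of channel 2, 0.86, is smaller than that at the transition state of channel 1, 0.99. On the position of the two saddle points: the transition state is central in both channels.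

How high is each barrier, and counted how? The convention is this: barriers are counted from the reactant as the data set optimised it on its own; unless something else is named they are given in electronic energy, in the gas phase, at B3LYP-D3/TZVP. The energies are the RGD1 data set's own, at B3LYP-D3/TZVP; the set assigned each saddle point to its reaction with a trained classifier and reports no path followed from any of them at a DFT level; bond orders and charges are ours, at B3LYP-D3(BJ)/def2-SVP on the data set's geometries. On which barrier stands where: the blind forecast that channel 2 would have the lower barrier holds: the barrier in electronic energy at B3LYP-D3/TZVP in the gas phase (above the reactant as the data set optimised it on its own) on channel 1, 78.3 kcal/mol, is higher than that on channel 2, 59.4 kcal/mol. The calculation finds that the barrier in electronic energy at B3LYP-D3/TZVP in the gas phase (above the reactant as the data set optimised it on its own) of channel 2 lies 18.9 kcal/mol below that of channel 1. On the size of that gap: the blind forecast of 18.0 kcal/mol for the gap by which channel 2 would lie below the other, both barriers taken in electronic energy at B3LYP-D3/TZVP in the gas phase (above the reactant as the data set optimised it on its own), came out 0.9 kcal/mol too small, which counts as a hit. The verdict of the calculation is that channel 2 is favoured over channel 1, of the channels that the data set holds from this reactant.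

What do the two product sides cost or give back? The calculation finds that the reaction energy in electronic energy at B3LYP-D3/TZVP in the gas phase (between the molecules of the two sides, each as the data set optimised it on its own) on channel 2, -11.7 kcal/mol, is lower than that on channel 1, 24.5 kcal/mol.

One bond breaks in both channels, and it can be set side by side: C2-O6 at the transition state of channel 1, 1.73 Å, is longer than that bond at the transition state of channel 2, 1.57 Å. Does that distance go along with the barrier here? In this pair the lower barrier in electronic energy at B3LYP-D3/TZVP in the gas phase goes with the shorter C2-O6 distance at the transition state.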